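The reactant `C=[C:6](/[C:4](N)=[CH:8]\C)[N:3](C)N` is an open chain. C6 carries a terminal methylene group and the nitrogen N3, which itself bears a methyl group and an amino group. C6 is joined to C4, which bears an amino group of its own and is drawn with a double bond to C8; C8 carries a hydrogen and a methyl group. In the product `C=[C:6]1[C-:4](N)[C@H:8](C)[N@+:3]1(C)N` N3 is bonded to C8, so N3, C6, C4 and C8 make up a ring of four atoms. As drawn, N3 then has four substituents and a formal positive charge, and C4 has a formal negative charge. N3-C8 forms, and C4-C8 drops to a single bond. No bond of the chain breaks.

The forecaster reasoned that N3 would have to turn out of conjugation with C6 to reach C8. It reasoned that closing so small a ring would force poor angles of attack on the nitrogen. The forecaster argued that separating charge with no solvent around should be the costliest part, and that the amino group on C4 would hurt the neighbouring carbanion. The forecaster concluded that the barrier should be high. The forecaster judged that the product would lie well above the reactant, so that the transition state should look like the product, with the ring almost closed. It reasoned that a single bond formation with accompanying shifts in the pi system should pass over one saddle with no intermediate shelf.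

Two conventions are needed for following the path. For the energies, unless something else is named, an energy here is an electronic energy at B3LYP-D3(BJ)/def2-SVP in the gas phase, and a barrier is counted from the minimum at the reactant end of the path. For the bonds, the bond orders are of Wiberg's kind, in the IAO basis.

The quantity to watch in the molecule is the separation of N3 and C8 across the closing ring. Around the middle of the closure, at 52% of the stretch of the path in which the bonds change the electronic energy at B3LYP-D3(BJ)/def2-SVP in the gas phase is 60.9 kcal/mol above the minimum at the reactant end of the path, with N3-C8 at 2.01 Å (bond order 0.34). The next place to look is the top of the profile, where the same contact can be read again: at 74% of that stretch the energy is 65.0 kcal/mol, with N3-C8 at 1.83 Å (bond order 0.61). For the location of the saddle point on this scale, the transition state lies at 72% of the stretch of the path in which the bonds change. On that location, the blind forecast that the transition state would be late holds: judged by how far the bond changes have come, the transition state is late. The forecast that the path would run in one stage holds: the path runs in one stage.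

What remains is the height of the climb. The path's own level yields a barrier of 65.0 kcal/mol in electronic energy above the minimum at the reactant end of the path at B3LYP-D3(BJ)/def2-SVP in the gas phase. A single-point energy on the same geometries gives a barrier of 65.2 kcal/mol in electronic energy above the minimum at the reactant end of the path at ωB97M-V/def2-TZVP//B3LYP-D3(BJ)/def2-SVP in the gas phase. As to the height, the blind forecast of 40.0 kcal/mol for the barrier in electronic energy above the minimum at the reactant end of the path at B3LYP-D3(BJ)/def2-SVP in the gas phase lies 25.0 kcal/mol under the calculated value.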